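The bonds to be made and broken stand in `CN1[CH2:7][C:4](c2ccc(Br)cc2)=[C:1](C)[CH2:3]1>>Cn1[cH:7][c:4](-c2ccc(Br)cc2)[c:1](C)[cH:3]1.[H][H]`. The step drawn here, read from left to right, is a loss of dihydrogen from a five-membered ring (a 1,4-elimination across the ring). One bond forms, H7-H3, and two break, H7-C7 and C3-H3. The reactant `C[C:1]1=[C:4](c2ccc(Br)cc2)[CH2:7]N(C)[CH2:3]1` has a five-membered ring of four carbons and one nitrogen, with a carbon-carbon double bond between C4 and C1. The ring nitrogen carries a methyl group and is bonded to both C7 and C3, the two methylene carbons of the ring. C7 holds H7 and one other hydrogen, and C3 holds H3 and one other hydrogen. C7 is bonded to C4, which carries a para-bromophenyl group. C3 is bonded to C1, which carries a methyl group. The two sides of the ring therefore differ: the carbon that loses H7 has the aryl-bearing carbon as its neighbour, and the carbon that loses H3 has the methyl-bearing carbon as its neighbour. No bond to the nitrogen is among those that change, and neither is any bond of the aryl group or either methyl group. Within the ring, C7-C4 rises to a double bond, C1-C3 rises to a double bond, and C4-C1 drops to a single bond. The products are dihydrogen, `[H][H]`, and the pyrrole `C[c:1]1[cH:3]n(C)[cH:7][c:4]1-c1ccc(Br)cc1`, whose ring has two new carbon-carbon double bonds, with C7 and C3 each bearing one hydrogen. Geometries from B3LYP-D3(BJ)/def2-SVP; on them electronic energies in the gas phase, barriers from the reactant at its lowest located minimum. Between B3LYP-D3(BJ)/def2-SVP and ωB97M-V/def2-TZVP this step's barrier moves by +2.5 kcal/mol: from 45.6 kcal/mol to 48.1 kcal/mol. In its class, 149 steps computed alike, the same change comes to +2.8 kcal/mol in the median and to between +2.2 kcal/mol and +3.6 kcal/mol in eight of ten: this step lies inside that span. In eight of ten or more of these steps the class's median, added to the barrier at B3LYP-D3(BJ)/def2-SVP, gave the barrier at ωB97M-V/def2-TZVP to within 0.8 kcal/mol: on a next step of the class computed alike allow for that much. This step's own sum, 48.4 kcal/mol, misses its barrier at ωB97M-V/def2-TZVP by 0.3 kcal/mol: within the allowance.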